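What happens to the addition of `Fc1ccccc1[C:2]#[N+:1][S-:9]` across the alkene `[CH2:7]=[C:5](C)C` when one of the two methyl groups on C5 is exchanged for a formyl group, giving `C=C(C)C=O`?

Two new bonds have to be made, C2-C5 and S9-C7. Nothing breaks outright: C5-C7 drops to a single bond and C2-N1 drops to a double bond. The atoms C2, N1, S9, C7 and C5 end up in one ring, `C[C@:5]1(C=O)[CH2:7][S:9][N:1]=[C:2]1c1ccccc1F` for the formyl member and `C[C:5]1(C)[CH2:7][S:9][N:1]=[C:2]1c1ccccc1F` for the methyl member. The group that is changed stands directly on C5, an atom that gains a bond, and the other alkene carbon, C7, carries only hydrogens in both members.

Three things are open. How high is the barrier in each member? Does each forming bond come as far in one member as in the other? What charge sits on the reacting atoms at the transition state?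

The energies come in here. Barriers are counted from the separated molecules; unless something else is named they are given in electronic energy, in the gas phase, at ωB97M-V/def2-TZVP//B3LYP-D3(BJ)/def2-SVP. For this exchange at C5, going from the methyl member to the formyl member lowers the barrier in electronic energy above the separated molecules at ωB97M-V/def2-TZVP//B3LYP-D3(BJ)/def2-SVP in the gas phase by 7.8 kcal/mol, from 12.9 kcal/mol to 5.1 kcal/mol.

Now each member's transition state. The charges are IAO charges and the bond orders are of Wiberg's kind, in the IAO basis, at B3LYP-D3(BJ)/def2-SVP. The new bond at the changed atom is C2-C5, and the other new bond is S9-C7. How far have they come? The two members are about the same in the mean share of their change in bond order that the two forming bonds have made and the charge on C7, all at the transition state. On the position along the path, the transition state is early in both members. Within the methyl member, S9-C7 and C2-C5 are about equally far along at the transition state of the methyl member. How evenly do the bonds change in the two members? The synchronicity at the transition state of the methyl member, 0.95, is larger than that at the transition state of the formyl member, 0.74.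

Where does the step end? The reaction energy in electronic energy between the separate, relaxed molecules of the two sides at ωB97M-V/def2-TZVP//B3LYP-D3(BJ)/def2-SVP in the gas phase for the formyl member, -45.2 kcal/mol, is higher than that for the methyl member, -48.3 kcal/mol. The same two transition states also carry a second pair of barriers: the barrier in electronic energy above the separated molecules at B3LYP-D3(BJ)/def2-SVP in the gas phase for the methyl member, 9.0 kcal/mol, is higher than that for the formyl member, 1.8 kcal/mol.

The charges on the reacting atoms remain. At C5, the atom that bears the changed group, the charge on C5 at the transition state of the methyl member, 0.01 e, is more positive than that at the transition state of the formyl member, -0.06 e. At the other end of the new bond to C5, the charge on C2 at the transition state of the formyl member, 0.13 e, is more positive than that at the transition state of the methyl member, 0.09 e. On the sulfur, where the second new bond forms, the charge on S9 at the transition state of the methyl member, 0.06 e, is more negative than that at the transition state of the formyl member, 0.11 e.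

Does the charge on S9 go along with the barrier in this pair?

In this pair the lower barrier in electronic energy above the separated molecules at ωB97M-V/def2-TZVP//B3LYP-D3(BJ)/def2-SVP in the gas phase goes with the more positive charge on S9 at the transition state.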